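Start with what the drawing shows, and trust nothing beyond it. The reaction is `Br[C:5]#[N+:4][O-:1].CN(C)C(=O)[C:6]#[N:9]>>CN(C)C(=O)[c:6]1[o:1][n:4][c:5](Br)[n:9]1`. On the left, bromine sits on C5, and C5 is triply bonded to N4, which carries the positive formal charge and holds O1, the atom with the negative formal charge. On the right, C6 is triply bonded to N9 and carries the carbonyl carbon of the dimethylamide group, with the two methyl groups on the amide nitrogen. Neither C5 nor C6 bears a hydrogen.

As drawn, from left to right, this step is a 1,3-dipolar cycloaddition of a nitrile oxide to a nitrile.

Two new bonds are drawn, C5-N9 and O1-C6, and the drawn product has a ring of five atoms: O1, N4, C5, N9 and C6. In that ring, the bromine stays on C5 and the dimethylamide group stays on C6, the carbon flanked by O1 and N9. O1 is still joined to N4, C5 to N4 and C6 to N9: no bond is drawn as broken. The drawing is silent on heights and on timing, and for those there is only the calculation.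

In what comes next, barriers are counted from the complex of the two partners; unless something else is named they are given in electronic energy, in the gas phase, at B3LYP-D3(BJ)/def2-SVP. Likewise, bond orders are Wiberg bond orders in the IAO basis and charges are IAO charges.

How far apart do C5 and N9, and O1 and C6, stand near the start of the stretch, and at what energy? 3% into the stretch of the path in which the bonds change, the electronic energy at B3LYP-D3(BJ)/def2-SVP in the gas phase stands at 9.3 kcal/mol above the complex of the two partners; C5-N9 is 2.34 Å long (bond order 0.08), O1-C6 is 2.53 Å long (0.06).

And the transition state: where does it lie? The transition state lies at 29% of the stretch of the path in which the bonds change. How far have the bond changes come there? Judged by how far the bond changes have come at the transition state, 22% on average (under 40% early, over 60% late), the transition state is early; the per cent of the stretch says where it lies on the way, which is another measure. How high does it stand? The climb comes out as a 14.7 kcal/mol barrier in electronic energy above the complex of the two partners at B3LYP-D3(BJ)/def2-SVP in the gas phase. The recheck gives a 17.0 kcal/mol barrier in electronic energy above the complex of the two partners at ωB97M-V/def2-TZVP//B3LYP-D3(BJ)/def2-SVP in the gas phase.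

Do C5-N9 and O1-C6 change together, or one after the other? Along the path C5-N9 changes before O1-C6. Where exactly does each of them pass the midpoint of its change? C5-N9 reaches half of its change at 47% of the stretch of the path in which the bonds change, and O1-C6 reaches half of its change at 66% of that stretch.

What do C5-N9 and O1-C6 look like at the last point of the stretch? 100% into the stretch of the path in which the bonds change, the electronic energy at B3LYP-D3(BJ)/def2-SVP in the gas phase stands at 41.8 kcal/mol below the complex of the two partners; C5-N9 is 1.40 Å long (bond order 1.20), O1-C6 is 1.43 Å long (1.07). At 100% of that stretch the path is not yet at its end: the energy there lies 7.7 kcal/mol above the minimum at the product end of the path. The calculation gives a reaction energy of -49.5 kcal/mol in electronic energy between the minima at the two ends of the path at B3LYP-D3(BJ)/def2-SVP in the gas phase.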